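At the reactant end of the path no bond has yet changed, and the structures alone set the task. The step as drawn is `c1ccc([C:2]#[N+:6][S-:1])cc1.CC[C:8](C)=[CH2:9]>>CC[C@@:8]1(C)[S:1][N:6]=[C:2](c2ccccc2)[CH2:9]1`. The chain in the nitrile sulfide `c1ccc([C:2]#[N+:6][S-:1])cc1` runs from S1 through N6 to C2, and C2 carries the phenyl ring. As drawn, C2 and N6 share a triple bond, N6 bears a formal positive charge and S1 a formal negative charge, so the molecule as a whole is neutral. The alkene `CC[C:8](C)=[CH2:9]` has a double bond between C8 and C9. C9 is a terminal methylene carbon with two hydrogens; C8 carries a methyl group and an ethyl group and no hydrogen. As drawn, from left to right, this step is a 1,3-dipolar cycloaddition of a nitrile sulfide to an alkene.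

The product `CC[C@:8]1(C)[CH2:9][C:2](c2ccccc2)=[N:6][S:1]1` contains a five-membered ring of one sulfur, one nitrogen and three carbon atoms. Going round that ring, the atoms stand in the sequence S1, N6, C2, C9, C8, and the ring closes back on S1. Two bonds form: C2-C9 joins the nitrile carbon to the methylene end of the alkene, and S1-C8 joins the sulfur to the alkene carbon that bears the two alkyl groups. C9-C8 drops to a single bond. C2-N6 is drawn triple in the reactant and double in the product. The phenyl ring stays on C2, and the methyl and ethyl groups stay on C8, which in the product bears four different substituents.

The level is B3LYP-D3(BJ)/def2-SVP in the gas phase, the energies are given in electronic energy and a barrier is counted from the complex of the two partners, unless something else is named. Bond orders are Wiberg bond orders in the IAO basis. The pairs of atoms to watch along the path are C2 with C9 and S1 with C8. 2% into the stretch of the path in which the bonds change, the electronic energy at B3LYP-D3(BJ)/def2-SVP in the gas phase stands at 8.6 kcal/mol above the complex of the two partners; C2-C9 is 2.64 Å long (bond order 0.05), S1-C8 is 3.11 Å long (0.05).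

How high is the barrier? The computed path has a barrier of 13.4 kcal/mol above the complex of the two partners, in electronic energy at B3LYP-D3(BJ)/def2-SVP in the gas phase. Beside it stands a barrier of 16.7 kcal/mol above the complex of the two partners, in electronic energy at ωB97M-V/def2-TZVP//B3LYP-D3(BJ)/def2-SVP in the gas phase. Where does the transition state lie? 32% of the stretch of the path in which the bonds change lies before the transition state. How far have the two forming bonds come there? At the transition state the two forming bonds stand, on average, at 26% of their change in bond order; under 40% counts as early and over 60% as late, so it is early; the per cent of the stretch measures something else, the place on the way. Along the path the bonds change in one stage.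

What lengths and bond orders do C2-C9 and S1-C8 have at the close of the stretch in which the bonds change? 99% into the stretch of the path in which the bonds change, the electronic energy at B3LYP-D3(BJ)/def2-SVP in the gas phase stands at 27.5 kcal/mol below the complex of the two partners; C2-C9 is 1.55 Å long (bond order 0.98), S1-C8 is 2.12 Å long (0.84). The path goes on beyond the point at 99% of that stretch: the energy there is still 8.7 kcal/mol above the minimum at the product end of the path. The calculation gives a -36.2 kcal/mol reaction energy between the minima at the two ends of the path, in electronic energy at B3LYP-D3(BJ)/def2-SVP in the gas phase. On the same geometries the more reliable ωB97M-V/def2-TZVP gives this step a reaction energy of -45.4 kcal/mol.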